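Take the step as drawn, `C[N:3]([NH:7]O)[CH:5](C)[CH3:1]>>C/[N+:3](=[N:7]/O)[CH-:5]C.[CH4:1]`, and look at what sits on the reacting atoms. N3 bears a methyl group, C5 and N7. C5 is the methine carbon of an isopropyl group: it bears one hydrogen and two methyl groups, and C1 is one of those methyl carbons. N7 bears a hydroxyl group and H7, its one hydrogen. What changes in this step is this: a carbon-hydrogen bond forms, a carbon-carbon bond breaks, a hydrogen-nitrogen bond breaks and a nitrogen-nitrogen single bond becomes a double bond; the class of this step holds steps that start from one molecule, taken from a public data set and computed anew, that share one pattern of such changes with it. For the class it counts which bonds change and which of them share an atom, nothing else in the molecule; no member has more than 10 non-hydrogen atoms.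

What do you start from? One open-chain molecule with four carbons, two nitrogens and one oxygen. Which atoms carry the changes? There are five of them: C1, H7, C5, N7 and N3. Where does H7 go? The N7-H7 bond breaks, and the C1-H7 bond forms. And what happens to C1? The C5-C1 bond breaks, which takes this methyl carbon off the isopropyl group. C1 has three hydrogens of its own as drawn, so with H7 it is methane, the second product. What is new in the other product? It has a double bond between N3 and N7. N3 now bears a formal positive charge. C5 bears a formal negative charge, and it keeps one hydrogen and one methyl group.

The geometries come from B3LYP-D3(BJ)/def2-SVP; the barriers, electronic energies in the gas phase, count from the minimum at the reactant end of the path. This step's barrier is 74.1 kcal/mol at M06-2X/def2-TZVP and 74.3 kcal/mol at ωB97M-V/def2-TZVP: it moves by +0.2 kcal/mol. In its class, 57 steps computed alike, the same change comes to 0.0 kcal/mol in the median and to between -0.5 kcal/mol and +0.4 kcal/mol in eight of ten: this step lies inside that span. The class's median move is small, 0.0 kcal/mol, so it is the allowance that counts; what carries over to a next step computed alike is the barrier at M06-2X/def2-TZVP plus the class's median, with an allowance of 0.5 kcal/mol, as an estimate of the barrier at ωB97M-V/def2-TZVP: of the steps counted, eight of ten or more bear that out. 0.2 kcal/mol is this step's miss with nothing added, 0.2 kcal/mol its miss with the median added (74.1 kcal/mol gives 74.1 kcal/mol, against 74.3 kcal/mol at ωB97M-V/def2-TZVP); the second is within the allowance. The 57 steps counted include this step.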